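`C[CH2:9][OH:4].C[C@H](c1cccc(C#N)c1)[CH:1]=[O:8]`

How high is the barrier of the step below, and how does that number change with the kind of energy quoted? On the alcohol side, C9 carries a methyl group, a hydrogen, H9 and the oxygen O4, and O4 bears H4. On the aldehyde side, C1 is double-bonded to O8, and the carbon next to C1 carries a methyl group and a benzene ring with a cyano group. The reaction is `C[CH2:9][OH:4].C[C@H](c1cccc(C#N)c1)[CH:1]=[O:8]>>C[CH:9]=[O:4].C[C@H](c1cccc(C#N)c1)[CH2:1][OH:8]`. H9-C9 and O4-H4 break, while H9-C1 and H4-O8 form. C9-O4 rises to a double bond and C1-O8 drops to a single bond.

As drawn, from left to right, this step is an uncatalysed transfer of two hydrogens from an alcohol to a carbonyl group.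

The forecaster pictured one cyclic arrangement in which H9 would move as a hydride-like unit and H4 as a proton. It reasoned that H9 would have to leave a carbon supported only by its hydroxyl oxygen and arrive at a weakly activated carbonyl carbon. The forecaster argued that the cyclic transition state would carry charge separation with no Lewis acid to bridge the two oxygens. The forecaster judged that the ring and its cyano group would give the barrier almost no help. The forecaster reasoned that one aldehyde would be exchanged for another and one primary alcohol for another. It argued that giving up the more substituted carbonyl should cost something and that the electron-poor ring should slightly favour the reduced side. These two effects were expected to nearly cancel and leave the step uphill.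

What follows is electronic energy at ωB97M-V/def2-TZVP on geometries from B3LYP-D3(BJ)/def2-SVP in the gas phase, with each barrier counted from the separated molecules, wherever nothing else is named. The calculation gives a 26.6 kcal/mol barrier above the separated molecules, in electronic energy at ωB97M-V/def2-TZVP//B3LYP-D3(BJ)/def2-SVP in the gas phase. The blind forecast of 39.0 kcal/mol for the barrier in electronic energy above the separated molecules at ωB97M-V/def2-TZVP//B3LYP-D3(BJ)/def2-SVP in the gas phase came out 12.4 kcal/mol too high.

With zero-point energy included, the step shows a 24.0 kcal/mol barrier above the separated molecules, in electronic energy with zero-point energy at ωB97M-V/def2-TZVP//B3LYP-D3(BJ)/def2-SVP in the gas phase. Enthalpy is the next kind of energy. The enthalpy of activation is the enthalpy difference between the saddle point and the separated molecules: electronic energy plus the zero-point and thermal terms and the pressure-volume work. Here the step shows a 23.1 kcal/mol barrier above the separated molecules, in enthalpy at ωB97M-V/def2-TZVP//B3LYP-D3(BJ)/def2-SVP in the gas phase. Free energy then gives a 36.6 kcal/mol barrier above the separated molecules, in free energy (harmonic, 1 atm) at ωB97M-V/def2-TZVP//B3LYP-D3(BJ)/def2-SVP in the gas phase. With the low modes treated after Grimme, the step comes to a 37.2 kcal/mol barrier above the separated molecules, in free energy (low modes after Grimme, 1 atm) at ωB97M-V/def2-TZVP//B3LYP-D3(BJ)/def2-SVP in the gas phase. A change of standard state brings a 34.8 kcal/mol barrier above the separated molecules, in free energy (harmonic, 1 M) at ωB97M-V/def2-TZVP//B3LYP-D3(BJ)/def2-SVP in the gas phase. The low-mode treatment on that standard state leaves a 35.3 kcal/mol barrier above the separated molecules, in free energy (low modes after Grimme, 1 M) at ωB97M-V/def2-TZVP//B3LYP-D3(BJ)/def2-SVP in the gas phase.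

What remains is where the step leads. The path ends on a -4.6 kcal/mol reaction energy between the minima at the two ends of the path, in electronic energy at ωB97M-V/def2-TZVP//B3LYP-D3(BJ)/def2-SVP in the gas phase. The same minima show a -4.8 kcal/mol reaction energy between the minima at the two ends of the path, in electronic energy at B3LYP-D3(BJ)/def2-SVP in the gas phase. The separated molecules show a -1.8 kcal/mol reaction energy between the separate, relaxed molecules of the two sides, in electronic energy at ωB97M-V/def2-TZVP//B3LYP-D3(BJ)/def2-SVP in the gas phase. The blind forecast of 1.5 kcal/mol for the reaction energy in electronic energy between the separate, relaxed molecules of the two sides at ωB97M-V/def2-TZVP//B3LYP-D3(BJ)/def2-SVP in the gas phase came out 3.3 kcal/mol too high.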